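`CO[C:1]1=[CH:9][CH2:6][CH2:3]1`

On the drawn reactant a methoxy group sits on C1, joined through its oxygen, and it is the one substituent that the ring carries: `CO[C:1]1=[CH:9][CH2:6][CH2:3]1>>CO[C:1]([CH:9]=[CH2:6])=[CH2:3]`. As drawn, from left to right, this step is an electrocyclic ring opening of a cyclobutene. The ring of the reactant holds four carbon atoms, taken in order C1, C9, C6 and C3. C1 and C9 are the two alkene carbons: C1 bears the methoxy group and no hydrogen, and C9 bears one hydrogen. C6 and C3 are methylene carbons, each with two hydrogens and no other group, and a single bond joins them to each other. C3 is also bonded to C1, and C6 to C9, so each methylene carbon stands next to one alkene carbon. The methoxy group thus sits directly on one of the two alkene carbons, one bond from C3 and one bond from C9.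

Four bonds of the carbon skeleton change in this step. C6-C3 breaks, and the ring opens. C6-C9 rises to a double bond. C1-C3 rises to a double bond. C9-C1 drops to a single bond. No bond forms between atoms that were unbonded in the reactant, and the methoxy group takes no part in the changes as drawn. What is new in the product is an open chain of four carbons, in which C3 and C6 are now methylene ends, while C1 keeps the methoxy group and C9 keeps its hydrogen.

Counted from the reactant at its lowest located minimum: electronic energies, gas phase, geometries from B3LYP-D3(BJ)/def2-SVP throughout. At B3LYP-D3(BJ)/def2-SVP this step's barrier is 38.4 kcal/mol, at ωB97M-V/def2-TZVP 40.7 kcal/mol: a move by +2.3 kcal/mol. The class's own record, 208 steps computed alike: a median move of +3.4 kcal/mol, eight of ten from +1.7 kcal/mol to +4.7 kcal/mol: this step lies inside that span. A next step of this class computed alike: its barrier at B3LYP-D3(BJ)/def2-SVP plus the class's median, give or take 1.7 kcal/mol, is what to expect at ωB97M-V/def2-TZVP: it held in eight of ten or more of these steps. Tried on this step: 41.8 kcal/mol expected, 40.7 kcal/mol found at ωB97M-V/def2-TZVP: off by 1.1 kcal/mol, inside the allowance.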